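`COC(OC)[C:8](C(OC)OC)=[O+:3][O-:4].[OH2:2]`

The drawing puts two dimethoxymethyl groups on the reacting carbon C8 of the left-hand carbonyl oxide, with a water molecule as its partner: `COC(OC)[C:8](C(OC)OC)=[O+:3][O-:4].[OH2:2]>>COC(OC)[C:8](C(OC)OC)([O:3][OH:4])[OH:2]`.

As drawn, from left to right, this step is an addition of the O-H bond of a single water or alcohol molecule across a carbonyl oxide, computed in the gas phase.

Next to C8, on each side, stands a carbon carrying two methoxy groups and one hydrogen. C8 itself has no hydrogen, and its third neighbour on the left is O3, joined to it by a double bond. O3 leads on to the terminal O4. The drawing gives O3 a formal plus charge and O4 a formal minus charge, and the molecule as a whole is neutral. The partner is plain water, with O2 as its oxygen and H2 as the hydrogen that will move. The right-hand side holds one molecule, and it has no formal charges at all. Its C8 carries a hydroxyl group and a hydroperoxy group, the hydroxyl oxygen being the former water oxygen. Two bonds form and one breaks. C8-O2 forms, which gives C8 a fourth neighbour. O2-H2 breaks, and H2 does not stay on the water oxygen: O4-H2 forms at the terminal oxygen, which makes O4 the hydroxyl end of the hydroperoxy group. C8-O3 drops to a single bond, and both formal charges are gone from the drawing.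

Both reaction energies are taken between the separate, relaxed molecules of the two sides, the reactant side's energy being taken off the product side's; everything here is at B3LYP-D3(BJ)/def2-SVP in the gas phase, the geometries and harmonic frequencies too; the class is one in which two molecules become one; each species counts as an ideal gas at 1 atm, 298.15 K.

A correction of +15.3 kcal/mol leads from this step's reaction energy of -56.8 kcal/mol in electronic energy to -41.5 kcal/mol in free energy.

Two molecules end as one, so free motion has turned into vibration: the entropy term alone comes to +12.4 kcal/mol; beside the entropy term stands +2.9 kcal/mol of zero-point energy and thermal enthalpy.

Taking every class together, over 22,021 computed steps in which two molecules become one, none larger than 28 non-hydrogen atoms, the corrections centre on a median of +18.1 kcal/mol, with four in five between +16.1 kcal/mol and +19.7 kcal/mol; for a similar step of a class not counted here: add 18.1 kcal/mol to its electronic reaction energy; margin 2.0 kcal/mol. The margin is too narrow for some kinds of joining, though, whose correction is only about 15 kcal/mol.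

In this class by itself 95 steps are counted: a median correction of +15.4 kcal/mol, with four in five from +13.6 kcal/mol to +16.6 kcal/mol; the step told here stands inside that range.

For a further step of the class: add 15.4 kcal/mol to its electronic reaction energy to obtain the one in free energy; margin 1.8 kcal/mol (how far that range reaches from its median); what the margin covers is the correction's spread, not the error of a reaction energy.

Worked on this step, the rule by the count of molecules gives -38.7 kcal/mol; computed: -41.5 kcal/mol; 2.8 kcal/mol apart, outside the count's margin of 2.0 kcal/mol.

With the class known, -56.8 kcal/mol plus 15.4 kcal/mol comes to -41.4 kcal/mol, which leaves 0.1 kcal/mol to the computed -41.5 kcal/mol, inside the class's margin of 1.8 kcal/mol; on this step the class's rule is the closer of the two.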